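Which bonds change in this step, and between which atoms? Start from the drawing, `C[Se@@:4](=[O:2])[CH2:7][CH2:3]c1ncco1>>C[Se:4][OH:2].c1coc([CH:3]=[CH2:7])n1`. As drawn, from left to right, this step is a selenoxide syn elimination. On the left stands one molecule, `C[Se@@:4](=[O:2])[CH2:7][CH2:3]c1ncco1`. Its selenium, Se4, carries three groups: a methyl group, the oxygen O2 through a double bond, and the methylene carbon C7. Next to C7 comes C3, a second methylene carbon, and one of its two hydrogens is named H3. C3 also carries an oxazole ring, bonded through the ring carbon that lies between the ring nitrogen and the ring oxygen. On the right stand two molecules. In `C[Se:4][OH:2]`, selenium is bonded to a methyl group and to a hydroxyl group, whose hydrogen is H3. In `[CH2:7]=[CH:3]c1ncco1`, that same ring carbon of the oxazole carries a vinyl group, with C3 as the inner alkene carbon and C7 as the methylene end. Now the bonds. H3 passes from C3 to O2: H3-C3 breaks and H3-O2 is the new bond. C7-Se4 breaks as well. C3-C7 rises to a double bond, and Se4-O2 drops to a single bond. By reaction energy is meant the difference between the separate, relaxed molecules of the two sides; all energies are electronic energies in the gas phase; the two levels differ in how the energy is computed, not in the structures: the geometries are those of B3LYP-D3(BJ)/def2-SVP. For this step the calculation gives a reaction energy of 0.7 kcal/mol at M06-2X/def2-TZVP and of 1.9 kcal/mol at ωB97M-V/def2-TZVP: the reaction energy shifts by +1.2 kcal/mol. For this class (99 counted steps), the median shift is +1.0 kcal/mol and eight of ten fall between +0.6 kcal/mol and +1.4 kcal/mol; this step, one of those counted, lies inside that span. On a further step of the class, add 1.0 kcal/mol to the value at M06-2X/def2-TZVP, and the result estimates that step's reaction energy at ωB97M-V/def2-TZVP, give or take 0.4 kcal/mol (how far that span reaches from its median); what the margin covers is the shift's spread among the counted steps, not the error of either level. Applied to this step, the rule turns 0.7 kcal/mol into 1.7 kcal/mol (plus 1.0 kcal/mol); the value computed at ωB97M-V/def2-TZVP is 1.9 kcal/mol, 0.2 kcal/mol away, inside the margin.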